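Look at the two reactants as drawn, `[CH3:1][CH2:7][CH2:9][C:2](=O)C(N)=O` and `[H]/N=C(\N)[C:2](=O)[CH2:9][CH2:7][CH3:1]`. In each, you see a ketone carbon, C2, that carries a propyl chain made of C9, C7 and the terminal methyl carbon C1. On the other side of C2 sits the group that varies: a carbamoyl group in one member, a carbamimidoyl group in the other. What is the difference between them? The carbonyl oxygen of the amide is replaced by an imine nitrogen with its hydrogen, and nothing else is touched.

Where does that change sit? The varied group is bonded directly to C2, and C2 is an atom that takes part in two of the changing bonds. Read the labelled reaction, `NC(=O)[C:2](=O)[CH2:9][CH2:7][CH3:1]>>[CH2:9]=[CH2:7].NC(=O)[C:2](=O)[CH3:1]`. C1-C2 forms, C9-C2 breaks, C7-C1 breaks, and C9-C7 rises to a double bond in the ethene that leaves. The methyl carbon is handed from C7 to C2, and the four reacting atoms make a ring of four atoms at the transition state.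

That leaves you with questions. How high is the barrier of such a step? What does the exchange of oxygen for the imine nitrogen do to it? Which of the bonds at C2 has come further at the saddle point?

Before any energy, a word on conventions: the level is B3LYP-D3/TZVP in the gas phase and the energies are given in electronic energy, unless something else is named; a barrier is counted from the reactant as the data set optimised it on its own. The energies are the RGD1 data set's own, at B3LYP-D3/TZVP; the set assigned each saddle point to its reaction with a trained classifier and reports no path followed from any of them at a DFT level; bond orders and charges are ours, at B3LYP-D3(BJ)/def2-SVP on the data set's geometries. Now the barriers: going from the carbamoyl member to the carbamimidoyl member raises the barrier in electronic energy at B3LYP-D3/TZVP in the gas phase (above the reactant as the data set optimised it on its own) by 2.7 kcal/mol, from 87.7 kcal/mol to 90.4 kcal/mol.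

Turn to the saddle points, and note that bond orders are Wiberg bond orders in the IAO basis, at B3LYP-D3(BJ)/def2-SVP on the data set's geometries. The varied group stands on C2. The bonds to ask about next are the two at that atom, C1-C2 and C9-C2. How do they compare in the carbamoyl member? There, C1-C2 at the transition state of the carbamoyl member, 1.90 Å, is longer than C9-C2, 1.65 Å, and at the transition state of the carbamoyl member, C9-C2 is less advanced than C1-C2. And in the carbamimidoyl member? Here C1-C2 at the transition state of the carbamimidoyl member, 1.88 Å, is longer than C9-C2, 1.66 Å, and C1-C2 is further along than C9-C2 at the transition state of the carbamimidoyl member.

Next comes the bond one atom removed from the change, C7-C1, set against C9-C2. For the carbamoyl member, C7-C1 at the transition state of the carbamoyl member, 2.29 Å, is longer than C9-C2, 1.65 Å, and C7-C1 is further along than C9-C2 at the transition state of the carbamoyl member. For the carbamimidoyl member, C9-C2 at the transition state of the carbamimidoyl member, 1.66 Å, is shorter than C7-C1, 2.27 Å, and C7-C1 is further along than C9-C2 at the transition state of the carbamimidoyl member.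

Now put the two saddle points side by side: the two members are about the same in the C1-C2 distance, the C9-C2 distance, the C7-C1 distance, the mean share of their change in bond order that the three forming and breaking bonds have made and the synchronicity, all at the transition state. As to their position, the transition state is central in both members.

What about the product side, ethene plus the methyl ketone that keeps the varied group? On that, the reaction energy in electronic energy at B3LYP-D3/TZVP in the gas phase (between the molecules of the two sides, each as the data set optimised it on its own) for the carbamoyl member, 23.5 kcal/mol, is higher than that for the carbamimidoyl member, 21.9 kcal/mol.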